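`c1ccc([N-:6][N+:4]#[CH:2])cc1.c1cncc([C:8]#[CH:9])c1`

Five atoms make the ring I am watching: C2, N4 and N6 of `c1ccc([N-:6][N+:4]#[CH:2])cc1`, with C8 and C9 of `c1cncc([C:8]#[CH:9])c1`. I read the drawing atom by atom. C2 carries one hydrogen and is bonded to N4. N4 is bonded to N6 and carries the formal plus charge. N6 carries the formal minus charge and the phenyl ring. C8 and C9 share the triple bond. C8 carries the pyridine ring, and C9 carries one hydrogen.

The ring closes when C2 and N6 each bond to one alkyne carbon. Two bonds form. There are two ways to pair the atoms, and I write out both.

The pairing in `c1ccc([N-:6][N+:4]#[CH:2])cc1.c1cncc([C:8]#[CH:9])c1>>c1ccc(-[n:6]2[n:4][cH:2][c:8](-c3cccnc3)[cH:9]2)cc1` is the substituted carbon at carbon path. Here C2-C8 forms and N6-C9 forms. In this product, C8 is bonded to C2 and C9.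

The pairing in `c1ccc([N-:6][N+:4]#[CH:2])cc1.c1cncc([C:8]#[CH:9])c1>>c1ccc(-[n:6]2[n:4][cH:2][cH:9][c:8]2-c2cccnc2)cc1` is the substituted carbon at nitrogen path. Here C2-C9 forms and N6-C8 forms. In this product, C8 is bonded to N6 and C9.

That is the fork. Three questions are open. How far has each new bond come at each transition state? How high is each barrier? What sets the two transition states apart?

I start with the new bonds. Bond orders are Wiberg bond orders in the IAO basis and charges are IAO charges, at B3LYP-D3(BJ)/def2-SVP. I follow the substituted carbon at carbon path to its transition state, where the reacting atoms form a ring of five. C2-C8 has covered 18% of the way to its product bond order at the transition state of the substituted carbon at carbon path, and N6-C9 has covered 15% of the way to its product bond order. I can put that pair in one line: at the transition state of the substituted carbon at carbon path, C2-C8 and N6-C9 are about equally far along.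

Now I go to the substituted carbon at nitrogen path, again with a ring of five reacting atoms. C2-C9 has covered 19% of the way to its product bond order at the transition state of the substituted carbon at nitrogen path, and N6-C8 has covered 9% of the way to its product bond order.

Where do these saddle points stand between the two sides of the reaction? The transition state is early in both paths.

Next I need the heights. Unless the sentence names something else, read every energy as electronic energy at ωB97M-V/def2-TZVP on geometries from B3LYP-D3(BJ)/def2-SVP in the gas phase and every barrier as measured from the separated molecules. I put the two paths next to each other. Going from the substituted carbon at carbon path to the substituted carbon at nitrogen path lowers the barrier in electronic energy above the separated molecules at ωB97M-V/def2-TZVP//B3LYP-D3(BJ)/def2-SVP in the gas phase by 3.3 kcal/mol, from 9.1 kcal/mol to 5.8 kcal/mol. That gives me the verdict on the fork: the substituted carbon at nitrogen path is favoured over the substituted carbon at carbon path, of the paths computed.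

Do the products differ in energy? The reaction energy in electronic energy between the separate, relaxed molecules of the two sides at ωB97M-V/def2-TZVP//B3LYP-D3(BJ)/def2-SVP in the gas phase on the substituted carbon at carbon path, -109.9 kcal/mol, and that on the substituted carbon at nitrogen path, -109.7 kcal/mol, are about the same.

Now I turn to the transition states themselves. What of C2 and N6, the two ends that come from the same molecule on both paths? The two paths are about the same in the charge on C2 and the charge on N6, all at the transition state.

I move on to the alkyne carbons. On the substituted carbon at carbon path, C8 is the atom bonding to C2. On the substituted carbon at nitrogen path, C8 is the atom bonding to N6. What charges do C8 and C9 carry in each case? For the pairing with C2 on C8, I note a charge of -0.06 e on C8 at the transition state of the substituted carbon at carbon path and a charge of -0.19 e on C9. For the other pairing, I note a charge of -0.22 e on C9 at the transition state of the substituted carbon at nitrogen path and a charge of -0.03 e on C8.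

One more pair of barriers remains for me to write down. The barrier in electronic energy above the separated molecules at B3LYP-D3(BJ)/def2-SVP in the gas phase on the substituted carbon at carbon path, 6.0 kcal/mol, is higher than that on the substituted carbon at nitrogen path, 0.8 kcal/mol.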